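I start from the drawing: `COCc1cccc[n:8]1.C#C[CH2:1][Br:3]>>C#C[CH2:1][n+:8]1ccccc1COC.[Br-:3]`. The forecaster reasoned that the ring nitrogen N8 should attack C1 and send the bromide away. As drawn, from left to right, this step is a Menshutkin-type alkylation of an azine at nitrogen by an alkyl halide. Partner A is `COCc1cccc[n:8]1`, which bears N8, and partner B is `C#C[CH2:1][Br:3]`, which bears C1 and Br3.

I read the structures before anything else. Partner A has a six-membered ring with one nitrogen. A methoxymethyl group stands on the ring carbon next to N8. Partner B is small. C1 is a methylene carbon between the alkyne and the bromine. Two bonds matter to me here: N8-C1 forms and C1-Br3 breaks. On the product side the ring nitrogen carries a formal positive charge, and the bromine leaves as an anion. That much I can commit to from the drawing alone.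

What would someone expect from the structures alone? The forecaster reasoned that the alkyne next to C1 should help the attack. It expected a barrier somewhat lower than that of a plain primary bromide. The forecaster thought that the methoxymethyl group beside N8 would get in the way of the nitrogen lone pair. It expected that group to raise the barrier a little. The forecaster judged that these two effects should come down to a single figure for the barrier, tipped slightly upward by the group.

The geometry came next in that reasoning. The forecaster pictured C1-Br3 as clearly stretched at the saddle point. It expected N8-C1 to be still long there. The forecaster reasoned that the charges should separate fully only late on the path. It concluded that the saddle point should be central.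

Now I turn to the calculation, and I take the lengths first. I begin at the start of the path. The optimised structure has C1-Br3 at 2.00 Å at the reactant end of the path. Then I follow the path along. Along the path the bonds change in one stage.

I stop at the saddle point and take the forming bond. Here I read N8-C1 at 2.23 Å at the transition state. The forecast of 2.10 Å for N8-C1 came out 0.13 Å too short, which counts as a hit.

The breaking bond is my next stop. At the saddle point it stands at C1-Br3 at 2.51 Å. The forecast of 2.42 Å for C1-Br3 came out 0.09 Å too short, which counts as a hit.

I still need the other end of the path, to have a scale for the forming bond. There I find N8-C1 at 1.49 Å at the product end of the path.

How far have the bonds come? Lengths alone leave me guessing at that, so I switch measure. The bond orders are of Wiberg's kind, in the IAO basis and the charges are IAO charges. The saddle point has an N8-C1 bond order of 0.28 at the transition state and a C1-Br3 bond order of 0.46. N8-C1 has made 29% of its change in bond order. C1-Br3 has made 52% of its change in bond order. On average the two forming and breaking bonds stand at 41% of their change in bond order. As to where the saddle point stands on the path, the blind forecast that the transition state would be central holds: the saddle point is central.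

I want the motion itself now. The saddle point carries a single imaginary frequency of 395i cm-1. Of the stretching of the two forming and breaking bonds in the imaginary mode, N8-C1 makes up 52%. Of the stretching of the two forming and breaking bonds in the imaginary mode, C1-Br3 makes up 48%.

Next I follow the electrons, atom by atom, from the start of the path to the saddle point. The leaving atom shows a charge of -0.10 e on Br3 at the reactant end of the path and a charge of -0.59 e on Br3 at the transition state. The ring nitrogen shows a charge of -0.33 e on N8 at the reactant end of the path and a charge of -0.20 e on N8 at the transition state. The methylene carbon shows a charge of -0.27 e on C1 at the reactant end of the path and a charge of -0.12 e on C1 at the transition state.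

Only the energies remain, and I have kept them for the end. Energies are given in free energy (harmonic, 1 M) at B3LYP-D3(BJ)/ma-def2-SVP (with p functions on hydrogen) in a conductor-like polarizable continuum model of acetonitrile, unless something else is named, and a barrier is counted from the complex of the two partners; the geometries were optimised in that medium too.

Which orbital pair should I look at? I write down all four levels. Partner A has the HOMO of partner A at -7.3 eV and the LUMO of partner A at -1.2 eV. Partner B has the HOMO of partner B at -7.8 eV and the LUMO of partner B at -1.5 eV. The gap from the HOMO of partner A to the LUMO of partner B, 5.8 eV, is smaller than the gap from the HOMO of partner B to the LUMO of partner A, 6.7 eV.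

I take the whole step in one look and write down a reaction energy in free energy (harmonic, 1 M) between the minima at the two ends of the path at B3LYP-D3(BJ)/ma-def2-SVP (with p functions on hydrogen) in a conductor-like polarizable continuum model of acetonitrile that comes to -16.1 kcal/mol.

What does it cost to reach the saddle point? I split that cost by partner. The electronic distortion energy of partner A at B3LYP-D3(BJ)/ma-def2-SVP (with p functions on hydrogen) in a conductor-like polarizable continuum model of acetonitrile, 0.6 kcal/mol, is smaller than that of partner B, 17.5 kcal/mol. Against that stands an electronic interaction energy of -8.8 kcal/mol between the two distorted partners at the transition state at B3LYP-D3(BJ)/ma-def2-SVP (with p functions on hydrogen) in a conductor-like polarizable continuum model of acetonitrile.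

One figure is left, the free-energy climb. The calculation arrives at a barrier in free energy (harmonic, 1 M) above the complex of the two partners at B3LYP-D3(BJ)/ma-def2-SVP (with p functions on hydrogen) in a conductor-like polarizable continuum model of acetonitrile that comes to 15.0 kcal/mol. The blind forecast of 21.0 kcal/mol for the barrier in free energy (harmonic, 1 M) above the complex of the two partners at B3LYP-D3(BJ)/ma-def2-SVP (with p functions on hydrogen) in a conductor-like polarizable continuum model of acetonitrile came out 6.0 kcal/mol too high. On the same geometries the more reliable ωB97M-V/def2-TZVP puts this step's barrier 7.0 kcal/mol higher than B3LYP-D3(BJ)/ma-def2-SVP does.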